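`COC(=O)[N:5]=[N+:2]=[N-:4].C/[CH:3]=[CH:6]/C=O`

Five atoms form the ring I have to follow: N5, N2, N4, C6 and C3. The reaction as drawn is `COC(=O)[N:5]=[N+:2]=[N-:4].C/[CH:3]=[CH:6]/C=O>>COC(=O)[N:5]1[N:2]=[N:4][C@@H:6](C=O)[C@@H:3]1C`. The step drawn here, read from left to right, is a 1,3-dipolar cycloaddition of an azide to an alkene.

I read the left side. In `COC(=O)[N:5]=[N+:2]=[N-:4]` the three nitrogens make a chain, N5 to N2 to N4. N5 carries the methoxycarbonyl group. N2 carries a formal plus and N4 a formal minus. In `C/[CH:3]=[CH:6]/C=O` C3 and C6 share the double bond. C3 carries the methyl group. C6 carries the aldehyde group.

Now the right side, `COC(=O)[N:5]1[N:2]=[N:4][C@@H:6](C=O)[C@@H:3]1C`. N5 is joined to C3. N4 is joined to C6. Two bonds form, N5-C3 and N4-C6, and they close the five-membered ring. N5-N2 drops to a single bond. C3-C6 drops to a single bond. N2-N4 is drawn double on both sides. N2 and N4 carry no formal charge here. The new ring holds the methyl group on C3 and the aldehyde group on C6. The methoxycarbonyl group stays on N5.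

In the calculation the transition state is s-cis: the carbonyl group on C6 has its oxygen on the same side of its bond to C6 as the double bond C3-C6.

That is what the drawing gives me. Now I want numbers, and I fix their terms. Energies are given in electronic energy at B3LYP-D3(BJ)/def2-SVP in the gas phase and a barrier is counted from the complex of the two partners, unless something else is named. By bond order is meant the Wiberg bond order in the IAO basis, by charge the IAO charge.

I look at N5 and C3, then at N4 and C6. 2% into the stretch of the path in which the bonds change, the electronic energy at B3LYP-D3(BJ)/def2-SVP in the gas phase stands at 11.8 kcal/mol above the complex of the two partners; N5-C3 is 2.45 Å long (bond order 0.07), N4-C6 is 2.80 Å long (0.04).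

Where does the transition state lie? The transition state lies at 43% of the stretch of the path in which the bonds change.

How long are N5-C3 and N4-C6 at that place? 43% into the stretch of the path in which the bonds change, the electronic energy at B3LYP-D3(BJ)/def2-SVP in the gas phase stands at 19.6 kcal/mol above the complex of the two partners; N5-C3 is 2.07 Å long (bond order 0.35), N4-C6 is 2.28 Å long (0.29).

How high is the climb there? The calculation gives a barrier that comes to 19.6 kcal/mol above the complex of the two partners, in electronic energy at B3LYP-D3(BJ)/def2-SVP in the gas phase. Beside it I set a barrier that comes to 23.1 kcal/mol above the complex of the two partners, in electronic energy at ωB97M-V/def2-TZVP//B3LYP-D3(BJ)/def2-SVP in the gas phase.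

Is that transition state early or late? At the transition state the two forming bonds stand, on average, at 34% of their change in bond order; under 40% counts as early and over 60% as late, so it is early; the per cent of the stretch measures something else, the place on the way. The path runs in one stage.

I go on along the path and look at N5-C3 and N4-C6 again. 73% into the stretch of the path in which the bonds change, the electronic energy at B3LYP-D3(BJ)/def2-SVP in the gas phase stands at 8.6 kcal/mol above the complex of the two partners; N5-C3 is 1.74 Å long (bond order 0.73), N4-C6 is 1.95 Å long (0.65).

From the point at 73% of that stretch the energy has 25.9 kcal/mol yet to fall to the minimum at the product end of the path. The step comes to a reaction energy of -17.3 kcal/mol between the minima at the two ends of the path, in electronic energy at B3LYP-D3(BJ)/def2-SVP in the gas phase.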